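Start with the neighbours of the ring-to-ring bond in `[cH:5]1cc2C(C)(CCCc2[c:1]([c:6]1-[c:2]1[c:4](c(c[o:7]1)C)CO)O[CH2:3]C)C`, compound P. Of the four atoms beside the axis of compound P, C5 bears a hydrogen, C1 bears an ether oxygen, O7 is bare and C4 bears a methylene carbon. Its axis, C6-C2, joins a furan carrying a methyl and a hydroxymethyl arm to the benzene ring of a tetralin capped by a gem-dimethyl carbon.

Next comes `c1cc(CC(=O)O)c2c(c(=O)[c:15]([c:11](-[c:12]3[cH:10]ccc[c:14]3OCc3ccccc3)[o:13]2)[N+:8](=O)[O-])c1`, compound Q. Around C11-C12 of compound Q, C15 bears a nitro group, O13 is bare, C14 bears an ether oxygen and C10 bears a hydrogen. Bond C11-C12 joins a chromone, with an acetic acid arm on its benzo ring, to a phenyl ring whose ether leads on to a benzyl group.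

Then take `CCOC(=O)C1=C(C)N/C(C1=O)=C/c1c[c:21]([CH2:22]C)[n:19]([c:17]1CC)-[c:24]1[cH:23]ccc[c:18]1C(F)(F)F`, compound R. Of the four atoms beside the axis of compound R, C17 bears a methylene carbon, C21 bears a methylene carbon, C23 bears a hydrogen and C18 bears a trifluoromethyl group. Bond N19-C24 joins the nitrogen of a pyrrole to a benzene ring, and the pyrrole reaches through a methine bridge to a pyrrolinone carrying a methyl group and an ethyl ester.

Each shows a turn around the bond linking two aromatic rings, by way of the flat form. How do the barriers rank? Energies and structures come from the neural network potential OrbMol v2.

Now follow the turn in each drawing. The ether of compound P is an ethoxy group, and H3 sits on its methylene carbon. In the flat form of compound P C1 lines up with O7, and C5 with C4. The twist of one ring against the other of compound P goes from about 55° in the form it leaves to 2° at the transition state and to about 45° in the form it reaches. At the transition state, where C1 of compound P meets O7, H3···O7 is down to 2.42 Å.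

In compound Q, N8 is the nitrogen of the nitro group and H10 is the hydrogen on C10. At the saddle point C15 of compound Q faces C10 and O13 faces C14. The twist about C11-C12 of compound Q goes from about 60° in the form it leaves to 2° at the saddle and to about 65° in the form it reaches. Where C15 of compound Q passes C10, the nearest approach is N8···H10 at 2.12 Å.

In compound R, H22 sits on C22, the first carbon of the ethyl arm at C21, and H23 sits on C23. In the flat form of compound R C21 lines up with C23, and C17 with C18. The twist about N19-C24 of compound R reads 19° in the transition structure, against about 85° in the form it leaves and about 80° in the form it reaches. At the saddle point, where C21 of compound R meets C23, H22···H23 is down to 1.96 Å. The group joined through C21-C22 of compound R turns as well.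

Barriers start from the first minimum, in gas-phase electronic energy. The furan swing costs a climb of 3.5 kcal/mol to the saddle point for compound P. One starting conformer of each molecule was followed. Counted from the start, the final form of compound P is 1.3 kcal/mol higher. The potential aims to copy ωB97M-V with def2-TZVPD. Carrying the phenyl ring past the chromone costs a 9.7 kcal/mol barrier for compound Q. The second minimum of compound Q sits 1.1 kcal/mol above the first. Each molecule has one located transition state here, and others may exist. Taking the pyrrole round its nitrogen bond costs a climb of 40.8 kcal/mol to the saddle point for compound R. The second minimum of compound R sits 1.6 kcal/mol above the first. The barriers rise in the order compound P, compound Q, compound R. Set side by side, the drawings hold a furan, a chromone and a pyrrole, each with its own arms. These are different molecules, so a gap in barrier need not come from the axis alone.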